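A: Start with the drawing of the trifluoromethyl member: `CC[C@:4](CC(F)(F)F)([CH2:3]C)[S@@:9](C)=[O:1]>>CC/[C:4](CC(F)(F)F)=[CH:3]/C.C[S:9][OH:1]`. C4 holds S9, and S9 bears a methyl group and O1. C4 also holds C3, one ethyl group and a methylene carbon that carries the trifluoromethyl group. H3 sits on C3.

B: What has to happen to those atoms?

A: H3-O1 forms, H3-C3 breaks and C4-S9 breaks. C3-C4 rises to a double bond, and S9-O1 drops to a single bond. The products are the alkene `C/C=C(/CC)CC(F)(F)F` and `CSO`.

B: And the other member?

A: Its reactant is `CCC(CC)(CC(=O)C(F)(F)F)[S@@](C)=O`. The methylene carbon on C4 carries a trifluoroacetyl group in place of the trifluoromethyl group. That carbon is a neighbour of C4 and gains or loses no bond itself. The changed group stands one atom further off.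

B: What would one expect from the structures alone, with the change sitting off the reacting atoms?

A: The forecaster reasoned that the influence would be indirect. It expected the sulfur to become somewhat electron-deficient at the transition state. It pictured a lone pair of the carbonyl oxygen pointing at that sulfur, and that contact would stabilize the transition state. The trifluoromethyl group would offer no such contact. The forecaster concluded that the trifluoroacetyl member would have the lower barrier, and it guessed a gap between the two. Energies are given in electronic energy at ωB97M-V/def2-TZVP//B3LYP-D3(BJ)/def2-SVP in the gas phase and a barrier is counted from the reactant at its lowest located minimum, unless something else is named. For the two barriers, the blind forecast that the trifluoroacetyl member would have the lower barrier does not hold: the barrier in electronic energy above the reactant at its lowest located minimum at ωB97M-V/def2-TZVP//B3LYP-D3(BJ)/def2-SVP in the gas phase for the trifluoroacetyl member, 34.4 kcal/mol, is higher than that for the trifluoromethyl member, 33.0 kcal/mol.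

B: How far apart do the two members stand?

A: In the computed energies, the barrier in electronic energy above the reactant at its lowest located minimum at ωB97M-V/def2-TZVP//B3LYP-D3(BJ)/def2-SVP in the gas phase of the trifluoroacetyl member lies 1.4 kcal/mol above that of the trifluoromethyl member.

B: And the gap?

A: The blind forecast of 2.0 kcal/mol for the gap by which the trifluoroacetyl member would lie below the other, both barriers taken in electronic energy above the reactant at its lowest located minimum at ωB97M-V/def2-TZVP//B3LYP-D3(BJ)/def2-SVP in the gas phase, came out 3.4 kcal/mol too large.

B: Now the transition states. The changed group stands near C4. What of C4-S9, and of the two bonds to H3?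

A: The bond orders are of Wiberg's kind, in the IAO basis, at B3LYP-D3(BJ)/def2-SVP. Side by side, the two members are about the same in the H3-O1 distance, the H3-C3 distance, the C4-S9 distance, the share of its change in bond order that H3-O1 has made, the share of its change in bond order that H3-C3 has made and the share of its change in bond order that C4-S9 has made, all at the transition state.

B: Inside the trifluoroacetyl member, how do the bonds stand to one another?

A: At the transition state of the trifluoroacetyl member, C4-S9 and H3-O1 are about equally far along, and at the transition state of the trifluoroacetyl member, H3-O1 and H3-C3 are about equally far along.

B: And inside the trifluoromethyl member?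

A: H3-C3 and H3-O1 are about equally far along at the transition state of the trifluoromethyl member.

B: Where does the saddle point sit on the path?

A: The transition state is central in both members.

B: Where does the step end, once the two product molecules have separated?

A: Here the calculation finds that the reaction energy in electronic energy between the separate, relaxed molecules of the two sides at ωB97M-V/def2-TZVP//B3LYP-D3(BJ)/def2-SVP in the gas phase for the trifluoromethyl member, 12.7 kcal/mol, is lower than that for the trifluoroacetyl member, 16.8 kcal/mol.

B: How do the two barriers stand at the level of the geometries?

A: There the calculation has it that the barrier in electronic energy above the reactant at its lowest located minimum at B3LYP-D3(BJ)/def2-SVP in the gas phase for the trifluoromethyl member, 21.5 kcal/mol, is lower than that for the trifluoroacetyl member, 22.9 kcal/mol.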